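Student: What happens when the formyl group of `CC(C)(C=O)NC=O` moves from carbon over to the amide oxygen, and how high is the climb?

Tutor: Let me begin where a forecaster began who saw only the drawn structures and no number. The forecaster pictured an acyl group migrating within one molecule. It reasoned that the electron pair of the old bond would stay behind on the carbon that bears the two methyl groups. The forecaster thought that methyl groups would do nothing to steady a negative charge on carbon, and it mistakenly thought that the positive nitrogen next door would help only through electrostatics, whereas that nitrogen belongs to an iminium group that also delocalises the charge by resonance. With nothing around the molecule to screen the separated charges, the product was expected to lie high above the reactant. The forecaster argued that the reactant would offer no push of its own, since it judged the carbon-carbon bond to be an ordinary strong bond and the amide oxygen a weak nucleophile. From this the forecaster concluded that the transition state should look like the product. The old bond would by then be stretched and the new one would be largely made. The barrier was expected to be beyond what a thermal process allows.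

Now look at the atoms yourself. With labels the reaction reads `C[C:4](C)([CH:8]=O)[NH:6][CH:7]=[O:1]>>C[C-:4](C)/[NH+:6]=[CH:7]\[O:1][CH:8]=O`. In the reactant C4 carries two methyl groups, the formyl carbon C8 and the nitrogen N6. N6 is bonded to C7, and C7 carries the oxygen O1. On the way to `C[C-:4](C)/[NH+:6]=[CH:7]\[O:1][CH:8]=O` the bond C4-C8 breaks and the bond C8-O1 forms. As drawn, the product has a negative formal charge on C4 and a positive one on N6.

Start with the geometry. The bond that has to go begins with a C4-C8 distance of 1.55 Å at the reactant end of the path. At the saddle point the optimised structure has a C4-C8 distance of 2.61 Å at the transition state. On this distance, the forecast of 2.25 Å for C4-C8 was 0.36 Å too short. The partner bond shows a C8-O1 distance of 1.45 Å. The forecast of 1.65 Å for C8-O1 was 0.20 Å too long. For reference, the path finishes with a C8-O1 distance of 1.35 Å at the product end of the path.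

Lengths are one view, and the electrons are another. A word on definitions: the bond orders are of Wiberg's kind, in the IAO basis and the charges are IAO charges. The saddle point has C4-C8 with a bond order of 0.15 at the transition state and C8-O1 with a bond order of 0.84. The two neighbouring bonds take part as well, with C4-N6 with a bond order of 1.17 and C7-O1 with a bond order of 1.09, and over the whole step, as drawn, N6-C7 rises to a double bond while C7-O1 drops to a single bond. As a share of the whole change, C4-C8 has covered 85% of the way to its product bond order, and C8-O1 has covered 78% of the way to its product bond order. Over both bonds, the two forming and breaking bonds have made 81% of their change in bond order on average. Alongside this stands a synchronicity of 0.96 at the transition state, and the path has a single stage. As to where the saddle point lies along the path, the blind forecast that the transition state would be late holds: this is a late transition state.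

The charges can be followed atom by atom. The carbon left behind goes from 0.10 e on C4 at the reactant end of the path to -0.11 e on C4 at the transition state. The migrating carbon goes from 0.27 e on C8 at the reactant end of the path to 0.38 e on C8 at the transition state. The oxygen that receives it goes from -0.47 e on O1 at the reactant end of the path to -0.35 e on O1 at the transition state.

That leaves your question about the climb. The convention comes beforehand: barriers are counted from the minimum at the reactant end of the path; unless something else is named they are given in electronic energy, in the gas phase, at B3LYP-D3(BJ)/def2-SVP. For the step as a whole the calculation finds a reaction energy of 46.7 kcal/mol in electronic energy between the minima at the two ends of the path at B3LYP-D3(BJ)/def2-SVP in the gas phase. Two other functionals were applied to the same structures. One of them yields a barrier in electronic energy above the minimum at the reactant end of the path at ωB97M-V/def2-TZVP//B3LYP-D3(BJ)/def2-SVP in the gas phase that comes to 69.2 kcal/mol. The other yields a barrier in electronic energy above the minimum at the reactant end of the path at M06-2X/def2-TZVP//B3LYP-D3(BJ)/def2-SVP in the gas phase that comes to 66.5 kcal/mol. At the level of the geometries themselves the molecule faces a barrier in electronic energy above the minimum at the reactant end of the path at B3LYP-D3(BJ)/def2-SVP in the gas phase that comes to 62.5 kcal/mol. For that number, the blind forecast of 62.0 kcal/mol for the barrier in electronic energy above the minimum at the reactant end of the path at B3LYP-D3(BJ)/def2-SVP in the gas phase was 0.5 kcal/mol too low, which counts as a hit.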